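`CC(C)(CC#N)[c:2]1[n:6][s:7][c:4](=O)[o:9]1>>CC(C)(CC#N)[C:2]#[N+:6][S-:7].O=[C:4]=[O:9]`

`CCC(=O)C(C)(C)[c:2]1[n:6][s:7][c:4](=O)[o:9]1>>CCC(=O)C(C)(C)[C:2]#[N+:6][S-:7].O=[C:4]=[O:9]`

One class holds both reactions shown: taken from left to right as drawn, either one is a loss of carbon dioxide from a 1,3,4-oxathiazol-2-one to a nitrile sulfide.

The single change between the two structures is one group: the cyanomethyl member carries a cyanomethyl group where the propanoyl member carries a propanoyl group. On the left-hand side of each reaction stands one molecule, built around a five-membered ring. Going round that ring, the atoms are C2, N6, S7, C4 and O9, and C4 bears a carbonyl oxygen as well. On the right-hand side stand two molecules, the nitrile sulfide and carbon dioxide. The nitrile sulfide contains the chain C2, N6, S7, with a triple bond between C2 and N6, a positive formal charge on N6 and a negative formal charge on S7. Carbon dioxide contains C4 and its two oxygens, one of them O9. In both members, two bonds break, C2-O9 and S7-C4, and C4-O9 rises to a double bond. On each side, the changed group is attached to the carbon bonded to C2. That places the group next to C2, and none of its atoms is a labelled atom.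

The four numbers rest on the structures optimised at B3LYP-D3(BJ)/def2-SVP, on which the harmonic frequencies are computed at the same level; lower means further towards the negative; at 1.0 kcal/mol or less apart, two reaction energies are too close to call; either member's reaction energy is a difference between the separate, relaxed molecules of the two sides: right-hand side less left-hand side; only the kind of energy changes; level and medium stay B3LYP-D3(BJ)/def2-SVP and the gas phase; a molecule's zero-point-corrected energy takes in, beside the electronic energy, the energy that its harmonic vibrations keep at absolute zero.

The cyanomethyl member's reaction energy in electronic energy amounts to 17.6 kcal/mol, the propanoyl member's to 16.4 kcal/mol; the two differ by 1.2 kcal/mol, with the propanoyl member the lower.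

In the zero-point-corrected energy the reaction energy of the cyanomethyl member is 15.0 kcal/mol and that of the propanoyl member 13.7 kcal/mol: the propanoyl member is lower in reaction energy by 1.3 kcal/mol.

On paper, the propanoyl member's reaction forwards and the cyanomethyl member's backwards add up to an exchange, whose energy is the propanoyl member's reaction energy less the cyanomethyl member's.

Between electronic energy and the zero-point-corrected energy the shifts in reaction energy are -2.6 kcal/mol for the cyanomethyl member, -2.7 kcal/mol for the propanoyl member; with its sign, the difference is -1.2 kcal/mol before and -1.3 kcal/mol after the change, 0.1 kcal/mol apart.

The count for this class covers 189 pairs built from 157 reactions: signs aside, the median is 2.5 kcal/mol for a reaction energy's shift and 0.1 kcal/mol for a difference's change, and 0.1 kcal/mol bounds the change in eight pairs out of ten; 50 pairs can be ranked in electronic energy, and in the zero-point-corrected energy the ranking is unchanged in 48, reversed in none and lost, as too close, in 2; this pair is part of that count.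

For one more pair from the class, the difference in electronic energy is kept as the estimate in the zero-point-corrected energy, with 0.1 kcal/mol either way covering eight cases out of ten; in 48 of the 50 ranked pairs the lower member stays the same; for a single reaction energy the median shift is 2.5 kcal/mol, two times the difference's 0.1 kcal/mol or more; the 0.1 kcal/mol reflects how the differences scatter, not how accurate the harmonic treatment is.

The rule, applied to this pair, misses by 0.1 kcal/mol, within the 0.1 kcal/mol allowed; and the propanoyl member keeps the lower reaction energy from electronic energy to the zero-point-corrected energy.

How often such an estimate holds was counted on some computed cases of the class; for further cases it may hold less often.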